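The forecaster reasoned first from the acetyl group on the ring double bond, which should polarise that bond. The reaction as drawn is `C/[CH:7]=[S+:4]/[O-:9].CC(=O)[C:2]1=[CH:1]CCCC1>>CC(=O)[C@@:2]12CCCC[C@@H:1]1[O:9][S:4][C@@H:7]2C`. The step drawn here, read from left to right, is a 1,3-dipolar cycloaddition of a sulfine (a thiocarbonyl oxide) to an alkene. The ring that holds the reacting double bond sits under the dipole's middle atom, and the group on that ring's reacting carbon points away from that atom. Of the two molecules, partner A is `C/[CH:7]=[S+:4]/[O-:9]`, which bears S4, C7 and O9, and partner B is `CC(=O)[C:2]1=[CH:1]CCCC1`, which bears C1 and C2.

In partner A, S4 stands between C7 and O9 and carries the formal positive charge, O9 carries the formal negative charge, and C7 bears a methyl group and one hydrogen. In partner B, the double bond C2-C1 lies in a six-membered ring; C2 bears the acetyl group and C1 bears one hydrogen. Two bonds form, C7-C2 and O9-C1. C7-S4 drops to a single bond, and C2-C1 drops to a single bond. The product holds a five-membered ring of O9, S4, C7, C2 and C1, fused to the six-membered ring along C2-C1, and its C2 is a quaternary carbon. The formal charges of partner A are gone from the drawn product. The path in question is s-trans: the oxygen of the non-reacting carbonyl group on C2 lies on the side of its bond to C2 away from the double bond C2-C1.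

The forecaster judged C1 to be the electrophilic end of the double bond. It reasoned that O9 should reach for C1. The forecaster expected C7 to have the harder approach, since C2 would already be trisubstituted and would become quaternary. It expected the methyl group on C7 to add some hindrance as well. The forecaster concluded that C7-C2 would remain the long contact at the transition state and that O9-C1 would be the short one. For the height of the barrier, the forecaster reasoned that the sulfine would be a moderately reactive dipole. It reasoned that substitution would deactivate the alkene, while the ketone would activate it electronically. It thought that the quaternary centre being built would add to the barrier. The forecaster concluded that both forming bonds would still be long against their final values and that the ring would be only partly formed. It pictured the transition state as central.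

The optimised saddle point has a single imaginary frequency of 427i cm-1, and the path runs in one stage. Of the stretching of the two forming bonds in the imaginary mode, C7-C2 makes up 51%, and of the stretching of the two forming bonds in the imaginary mode, O9-C1 makes up 49%. At this point the reacting atoms form a ring of five atoms. For reference, the ring of the product has a C7-C2 distance of 1.57 Å at the product end of the path and an O9-C1 distance of 1.42 Å. The new carbon-carbon contact shows a C7-C2 distance of 2.29 Å at the transition state; the forecast of 2.45 Å for C7-C2 was 0.16 Å too long. At the oxygen end the structure has an O9-C1 distance of 2.01 Å: the forecast of 2.05 Å for O9-C1 was 0.04 Å too long, which counts as a hit.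

How far have the bonds come? Here charges are IAO charges and bond orders are Wiberg bond orders in the IAO basis, at B3LYP-D3(BJ)/def2-SVP. The forming bonds carry a bond order of 0.35 for C7-C2 at the transition state and a bond order of 0.41 for O9-C1. C7-C2 has made 37% of its change in bond order, and O9-C1 has made 43% of its change in bond order. The two forming bonds have made 40% of their change in bond order on average. The blind forecast that the transition state would be central holds: the transition state is central. The same structure also has a bond order of 1.30 for C7-S4 at the transition state, a bond order of 1.09 for S4-O9 and a bond order of 1.35 for C2-C1.

Charge moves between the partners as well. Partner A's oxygen starts with a charge of -0.80 e on O9 at the reactant end of the path and reaches a charge of -0.68 e on O9 at the transition state. Its carbon starts with a charge of -0.35 e on C7 at the reactant end of the path and reaches a charge of -0.23 e on C7 at the transition state. On partner B, the ring carbon bearing one hydrogen starts with a charge of -0.10 e on C1 at the reactant end of the path and reaches a charge of -0.01 e on C1 at the transition state. Partner A has taken up 0.05 e of charge at the transition state, and partner B has given up 0.05 e of charge at the transition state. The frontier orbitals come next. Partner A has the HOMO of partner A at -6.7 eV at B3LYP-D3(BJ)/def2-SVP and the LUMO of partner A at -2.0 eV at B3LYP-D3(BJ)/def2-SVP. Partner B has the HOMO of partner B at -6.7 eV at B3LYP-D3(BJ)/def2-SVP and the LUMO of partner B at -1.4 eV at B3LYP-D3(BJ)/def2-SVP. Between them, the gap from the HOMO of partner B to the LUMO of partner A at B3LYP-D3(BJ)/def2-SVP, 4.7 eV, is smaller than the gap from the HOMO of partner A to the LUMO of partner B at B3LYP-D3(BJ)/def2-SVP, 5.3 eV.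

That leaves the energies, and energies are given in electronic energy at ωB97M-V/def2-TZVP//B3LYP-D3(BJ)/def2-SVP in the gas phase, unless something else is named, and a barrier is counted from the separated molecules. Between the two ends of the step lies a -32.1 kcal/mol reaction energy in electronic energy between the separate, relaxed molecules of the two sides at ωB97M-V/def2-TZVP//B3LYP-D3(BJ)/def2-SVP in the gas phase. On distortion, the electronic distortion energy of partner A at B3LYP-D3(BJ)/def2-SVP in the gas phase, 17.1 kcal/mol, is larger than that of partner B, 11.6 kcal/mol. The 17.1 kcal/mol of electronic energy to distort partner A, the 11.6 kcal/mol of electronic energy to distort partner B and the electronic interaction energy of -21.7 kcal/mol between them add up to the barrier of 7.0 kcal/mol in electronic energy above the separated molecules at B3LYP-D3(BJ)/def2-SVP in the gas phase. The climb to the transition state comes out as a 19.4 kcal/mol barrier in electronic energy above the separated molecules at ωB97M-V/def2-TZVP//B3LYP-D3(BJ)/def2-SVP in the gas phase; the blind forecast of 17.0 kcal/mol for the barrier in electronic energy above the separated molecules at ωB97M-V/def2-TZVP//B3LYP-D3(BJ)/def2-SVP in the gas phase was 2.4 kcal/mol too low.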